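`CC[C@H:4]([CH:5]=[CH2:9])[N+:2](C)(C)[O-:1]>>CC/[CH:4]=[CH:5]/[CH2:9][O:1][N:2](C)C`

`C[N+:2](C)([C@H:4](c1ccccn1)[CH:5]=[CH2:9])[O-:1]>>C[N:2](C)[O:1][CH2:9]/[CH:5]=[CH:4]/c1ccccn1`

As drawn, from left to right, either reaction is a [2,3]-Meisenheimer rearrangement of an allylic amine oxide.

The ethyl member and the 2-pyridyl member share one reacting framework. In each reactant, N2 carries a formal positive charge, two methyl groups and O1, which bears the formal negative charge. N2 is also bonded to C4, a stereocentre with one hydrogen and a vinyl group made up of C5 and its methylene end, C9. The same changes are drawn in both reactions: C9-O1 forms and C4-N2 breaks, while C9-C5 drops to a single bond and C5-C4 rises to a double bond. The nitrogen-oxygen bond stays in place. The one group that is changed is the remaining substituent on C4: an ethyl group in the ethyl member, and in the 2-pyridyl member a pyridine ring attached through the carbon next to its ring nitrogen. This group therefore sits directly on an atom that loses a bond to nitrogen. Each product is a neutral open chain in which a dimethylamino group is bonded to O1 and O1 to C9. Its trans double bond joins C5 to C4, which carries the ethyl group in one product and the 2-pyridyl ring in the other.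

Each structure is the one optimised at B3LYP-D3(BJ)/def2-SVP, whatever the level of its energy; both members' barriers are counted from the reactant at its lowest located minimum; electronic energy and the gas phase apply to every barrier here; which barrier is the lower is said only for gaps over 1.0 kcal/mol. For the ethyl member the barrier at B3LYP-D3(BJ)/def2-SVP is 10.6 kcal/mol, for the 2-pyridyl member it is 6.5 kcal/mol, a gap of 4.1 kcal/mol with the 2-pyridyl member as the lower. The ethyl member's barrier stands at 21.1 kcal/mol and the 2-pyridyl member's at 13.0 kcal/mol at ωB97M-V/def2-TZVP; the gap is 8.1 kcal/mol, and the lower barrier is the 2-pyridyl member's. Set against B3LYP-D3(BJ)/def2-SVP, ωB97M-V/def2-TZVP moves the ethyl member's barrier by +10.5 kcal/mol and the 2-pyridyl member's by +6.5 kcal/mol; the gap between the two, counted as the 2-pyridyl member's barrier less the ethyl member's, changes from -4.1 kcal/mol to -8.1 kcal/mol, by 4.0 kcal/mol. Among 196 counted pairs that 103 reactions of the class form, 10.5 kcal/mol is the median size of a barrier's move and 1.1 kcal/mol that of a gap's; eight of ten gaps move by 2.6 kcal/mol or less; of the 110 pairs with a called gap at B3LYP-D3(BJ)/def2-SVP the order is the same at ωB97M-V/def2-TZVP for 96, the other way round for none and too close to call for 14; this pair is among those counted. With a further pair of the class in view, the gap at B3LYP-D3(BJ)/def2-SVP carries over to ωB97M-V/def2-TZVP as it is, within 2.6 kcal/mol in eight cases of ten; a single barrier is another matter: its median move, 10.5 kcal/mol, is at least twice the gap's, 1.1 kcal/mol; how true either level is lies outside these numbers. Here the gap moves by 4.0 kcal/mol, which is beyond the allowance of 2.6 kcal/mol; the pair's order holds: the 2-pyridyl member has the lower barrier at B3LYP-D3(BJ)/def2-SVP and at ωB97M-V/def2-TZVP.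

How often such an estimate holds was counted on some computed cases of the class; for further cases it may hold less often.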